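As drawn, the azomethine ylide `C/[N+:7]([CH2-:9])=[CH:3]/C` has a formal positive charge on N7, which also bears a methyl group, and a formal negative charge on the bare methylene end C9. The other end of the dipole, C3, bears a methyl group and a hydrogen. The alkyne `CC(=O)OCC[C:6]#[CH:1]` has a hydrogen on C1 and a two-carbon chain on C6, and that chain ends in an acetate oxygen. Its counterpart in the second member is `COCC[C:6]#[CH:1]`, with a methyl ether in the same place. The acetoxymethyl reaction as drawn is `C/[N+:7]([CH2-:9])=[CH:3]/C.CC(=O)OCC[C:6]#[CH:1]>>CC(=O)OCC[C:6]1=[CH:1][C@@H:3](C)[N:7](C)[CH2:9]1`. Two bonds form, C3-C1 and C9-C6. C3-N7, drawn double in the ylide, drops to a single bond, and C1-C6 stands as a double bond in the drawn product. The product `CC(=O)OCCC1=C[C@@H](C)N(C)C1` holds a five-membered ring.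

The one change lies at the end of the chain: an acetyl group on the oxygen in the acetoxymethyl member, a methyl group on that oxygen in the methoxymethyl member. It sits on no reacting atom and on no neighbour of one, and two saturated carbons stand between the oxygen and C6.

The forecaster reasoned that the varied group could act on the triple bond only weakly through those two carbons. It expected the ester oxygen to withdraw slightly more than the ether oxygen. That difference should make the acetoxymethyl alkyne marginally more reactive toward C9. The forecaster concluded that the two barriers would be essentially the same, with the acetoxymethyl member lower by a small margin.

Unless something else is named, barriers are counted from the separated molecules and given in electronic energy, in the gas phase, at ωB97M-V/def2-TZVP//B3LYP-D3(BJ)/def2-SVP. The blind forecast that the two barriers would come out about the same does not hold: the barrier in electronic energy above the separated molecules at ωB97M-V/def2-TZVP//B3LYP-D3(BJ)/def2-SVP in the gas phase for the acetoxymethyl member, 1.0 kcal/mol, is lower than that for the methoxymethyl member, 4.4 kcal/mol. On the size of the gap, the blind forecast of 0.3 kcal/mol for the gap between the two barriers in electronic energy above the separated molecules at ωB97M-V/def2-TZVP//B3LYP-D3(BJ)/def2-SVP in the gas phase came out 3.1 kcal/mol too small. Set side by side, the barrier in electronic energy above the separated molecules at ωB97M-V/def2-TZVP//B3LYP-D3(BJ)/def2-SVP in the gas phase of the methoxymethyl member lies 3.4 kcal/mol above that of the acetoxymethyl member.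

Now the transition states. Bond orders are Wiberg bond orders in the IAO basis, at B3LYP-D3(BJ)/def2-SVP. The varied chain hangs on C6. The bond to ask about next is C9-C6, with C3-C1 as its partner. C9-C6 and C3-C1 are about equally far along at the transition state of the acetoxymethyl member, and at the transition state of the methoxymethyl member, C9-C6 and C3-C1 are about equally far along. On the position of the saddle point along the path, the transition state is early in both members. For the two forming bonds and their balance, the two members are about the same in the mean share of their change in bond order that the two forming bonds have made, the share of its change in bond order that C3-C1 has made, the share of its change in bond order that C9-C6 has made and the synchronicity, all at the transition state.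

The step ends at the ring, where the reaction energy in electronic energy between the separate, relaxed molecules of the two sides at ωB97M-V/def2-TZVP//B3LYP-D3(BJ)/def2-SVP in the gas phase for the methoxymethyl member, -83.6 kcal/mol, is higher than that for the acetoxymethyl member, -86.3 kcal/mol. A second pair of barriers stands beside these, and the barrier in electronic energy above the separated molecules at B3LYP-D3(BJ)/def2-SVP in the gas phase for the methoxymethyl member, 1.4 kcal/mol, is higher than that for the acetoxymethyl member, -3.0 kcal/mol.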